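`CC(=O)OC[N+:5](=[CH2:9])[CH-:1]/[CH:8]=[CH:4]\[CH3:7]`

H7-C9 has to be made and H7-C7 has to be broken in `CC(=O)OC[N+:5](=[CH2:9])[CH-:1]/[CH:8]=[CH:4]\[CH3:7]>>CC(=O)OC[N:5]([CH3:9])/[CH:1]=[CH:8]\[CH:4]=[CH2:7]`.

As drawn, from left to right, this step is a [1,6] shift of hydrogen from a methyl group, cis to the dipole on the far carbon of the vinyl group, to the methylene end of a vinyl azomethine ylide, giving an N-methyl-1-aminodiene.

What sits at the reacting atoms? C7 is a methyl carbon bonded to C4, and H7 is one of its three hydrogens. C4 is joined by a double bond to C8, and C8 is bonded to C1, which bears one hydrogen and the formal negative charge. N5 bears the formal positive charge and is joined to C1, to an acetoxymethyl group and, by a double bond, to C9, a carbon with two hydrogens.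

Which bonds of the heavy atoms change in the drawing? N5-C9 drops to a single bond and C4-C8 drops to a single bond. C7-C4 rises to a double bond and C8-C1 rises to a double bond.

What is new in the product? It carries no formal charge. C9 now bears three hydrogens and C7 two, and N5 has three single bonds. N5 and C4 stand cis across the new double bond between C1 and C8.

Both barriers count from the reactant at its lowest located minimum, at B3LYP-D3(BJ)/def2-SVP in the gas phase, with geometries and harmonic frequencies of that level; in this class one molecule passes through the saddle point. The energy that vibrations keep at absolute zero, the zero-point energy, differs between starting point and saddle point: that difference is added to the electronic barrier. For this step the calculation gives 4.6 kcal/mol in electronic energy and 3.3 kcal/mol with zero-point energy: its correction is -1.3 kcal/mol. Over 127 counted steps of the class: a median correction of -1.6 kcal/mol, -2.1 kcal/mol to -1.2 kcal/mol for four in five; this step's correction lies inside that range. The electronic barrier of a further step, lowered by 1.6 kcal/mol, estimates the barrier with zero-point energy; the margin, 0.5 kcal/mol, was enough for at least four in five counted steps. What the median correction gives here, 3.0 kcal/mol, misses the computed 3.3 kcal/mol by 0.3 kcal/mol: inside the margin.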